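`c1ccc([CH:7]=[N+:3]=[N-:6])cc1.N#CC[C:9]#[CH:8]>>N#CC[C:9]1=[CH:8][C@H:7](c2ccccc2)[N:3]=[N:6]1`

`c1ccc([CH:7]=[N+:3]=[N-:6])cc1.FC(F)[C:9]#[CH:8]>>FC(F)[C:9]1=[CH:8][C@@H:7](c2ccccc2)[N:3]=[N:6]1`

Read from left to right, both reactions drawn here are of one class: each is a 1,3-dipolar cycloaddition of a diazo compound to an alkyne.

Same in both reactions: the diazo compound is phenyldiazomethane, with C7 carrying a hydrogen and a phenyl ring and double-bonded to N3, which is double-bonded in turn to the end nitrogen N6. N3 has the formal positive charge, N6 the formal negative one. The partner in both is a terminal alkyne, with C8 as the end carbon, bearing its hydrogen, and C9 as the inner carbon. Two bonds form, C7-C8 and N6-C9, and no bond is drawn as breaking. C7-N3 drops to a single bond. C8-C9, triple in the alkyne, is a double bond in the product. The one changed group sits on C9, an atom that gains a bond: the cyanomethyl member has a methylene carbon there with a cyano group on it, the difluoromethyl member a single carbon bearing two fluorines and a hydrogen. Each product is a ring of five atoms, C7, C8, C9, N6 and N3, with the formal charges gone and C7 as the saturated ring carbon. The changed group is a ring substituent on C9, between N6 and C8.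

The geometries come from B3LYP-D3(BJ)/def2-SVP for both levels; either member's barrier starts from the separated molecules; electronic energy and the gas phase apply to every barrier here; at 1.0 kcal/mol or less a gap counts as too close to call.

The cyanomethyl member comes to a barrier of 10.8 kcal/mol at B3LYP-D3(BJ)/def2-SVP, the difluoromethyl member to one of 9.5 kcal/mol: the two lie 1.3 kcal/mol apart, and the difluoromethyl member has the lower barrier.

The cyanomethyl member's barrier stands at 14.2 kcal/mol and the difluoromethyl member's at 12.4 kcal/mol at ωB97M-V/def2-TZVP; between the two lies a gap of 1.8 kcal/mol, the difluoromethyl member being the lower.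

The cyanomethyl member's barrier moves by +3.4 kcal/mol from B3LYP-D3(BJ)/def2-SVP to ωB97M-V/def2-TZVP, the difluoromethyl member's by +2.9 kcal/mol; the difluoromethyl member's barrier less the cyanomethyl member's makes a gap of -1.3 kcal/mol before the change and of -1.8 kcal/mol after, a move of 0.5 kcal/mol.

For the 327 pairs counted in this class, which 313 reactions make up, a single barrier moves by a median of 3.5 kcal/mol, the gap of a pair by a median of 0.4 kcal/mol, signs left aside; eight of ten gaps stay within 1.1 kcal/mol; among the 226 pairs with a called gap at B3LYP-D3(BJ)/def2-SVP the order is the same at ωB97M-V/def2-TZVP for 209, the other way round for 4 and too close to call for 13; this pair is one of those counted.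

If a further pair of this class is in question, the estimate of the gap at ωB97M-V/def2-TZVP is the gap at B3LYP-D3(BJ)/def2-SVP, to within 1.1 kcal/mol in eight cases of ten; against a gap's 0.4 kcal/mol, a barrier's own median move is 3.5 kcal/mol: twice as much or more; the 1.1 kcal/mol comes from the spread of the gaps' moves and says nothing of the error of either level.

With 0.5 kcal/mol, the move of this pair's gap lies within the allowance of 1.1 kcal/mol; and the order stands: the lower barrier is the difluoromethyl member's at B3LYP-D3(BJ)/def2-SVP and at ωB97M-V/def2-TZVP.

How often such an estimate holds was counted on some computed cases of the class; for further cases it may hold less often.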